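On seeing `Clc1cccc([N:4]=[N+:8]=[N-:1])c1.COC(=O)C[C:2]#[CH:7]>>COC(=O)C[c:2]1[n:4](-c2cccc(Cl)c2)[n:8][n:1][cH:7]1`, the forecaster thought that neither molecule looked strongly activated. The step drawn here, read from left to right, is a 1,3-dipolar cycloaddition of an azide to an alkyne. Partner A is `[N-:1]=[N+:8]=[N:4]c1cccc(Cl)c1`, which bears N1, N4 and N8, and partner B is `[CH:7]#[C:2]CC(=O)OC`, which bears C2 and C7.

The drawn structures fix the connections. N4 carries the aryl group with its chlorine in the meta position, N1 is the free end of the azide, and N8 stands between them. C2 and C7 are the two carbons of the triple bond: C7 carries the terminal hydrogen, and a methylene group joins C2 to the ester group. Two bonds form, N4-C2 and N1-C7, and a five-membered ring closes that contains N4, N8, N1, C7 and C2.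

The forecaster reasoned that the methylene bridge would insulate the ester group from the triple bond. It thought that the chlorine should make the azide a slightly better electron acceptor without changing its character much. With no catalyst and no strong push-pull pairing, the forecaster expected the barrier of a plain uncatalysed pair. The forecaster mistook N1 for the more nucleophilic end of the dipole, which in an azide is the substituted nitrogen, here N4. It expected N1-C7 to be the shorter forming bond at the transition state, while it expected N4-C2 to be the longer one, joining the aryl-bearing nitrogen to the substituted carbon. The forecaster reasoned that both forming bonds would remain long compared with the bonds of the product ring. It pictured the partners as already bent into the cycloaddition geometry, and it pictured the azide as having lost some linearity. The forecaster concluded that the transition state should be central.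

The path has a single stage. The setting, unless another is named: free energy (harmonic, 1 atm), PBE0-D3(BJ)/def2-TZVP//B3LYP-D3(BJ)/def2-SVP, the gas phase, with a barrier measured from the complex of the two partners. The saddle point comes with a barrier that comes to 9.3 kcal/mol above the separated molecules, in electronic energy at B3LYP-D3(BJ)/def2-SVP in the gas phase. The step then carries a barrier that comes to 23.2 kcal/mol above the complex of the two partners, in free energy (harmonic, 1 atm) at PBE0-D3(BJ)/def2-TZVP//B3LYP-D3(BJ)/def2-SVP in the gas phase. The blind forecast of 29.0 kcal/mol for the barrier in free energy (harmonic, 1 atm) above the complex of the two partners at PBE0-D3(BJ)/def2-TZVP//B3LYP-D3(BJ)/def2-SVP in the gas phase turned out 5.8 kcal/mol too high.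

Between the two ends of the path lies a reaction energy that comes to -60.9 kcal/mol between the minima at the two ends of the path, in free energy (harmonic, 1 atm) at PBE0-D3(BJ)/def2-TZVP//B3LYP-D3(BJ)/def2-SVP in the gas phase. The cost of reaching the saddle point can be viewed from each partner. The electronic distortion energy of partner A at B3LYP-D3(BJ)/def2-SVP in the gas phase, 20.2 kcal/mol, is larger than that of partner B, 8.7 kcal/mol. Against these costs stands an electronic interaction energy of -19.7 kcal/mol between the two distorted partners at the transition state at B3LYP-D3(BJ)/def2-SVP in the gas phase.

The frontier orbitals come next. Partner A has the HOMO of partner A at -6.6 eV at B3LYP-D3(BJ)/def2-SVP and the LUMO of partner A at -1.3 eV at B3LYP-D3(BJ)/def2-SVP. Partner B has the HOMO of partner B at -7.5 eV at B3LYP-D3(BJ)/def2-SVP and the LUMO of partner B at 0.1 eV at B3LYP-D3(BJ)/def2-SVP. The gap from the HOMO of partner A to the LUMO of partner B at B3LYP-D3(BJ)/def2-SVP, 6.7 eV, is larger than the gap from the HOMO of partner B to the LUMO of partner A at B3LYP-D3(BJ)/def2-SVP, 6.1 eV.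

The geometry of the ring-forming atoms is the next question. The optimised structure has an N4-C2 distance of 2.27 Å at the transition state. The forecast of 2.32 Å for N4-C2 turned out 0.05 Å too long, which counts as a hit. At the other end of the azide, the same structure shows an N1-C7 distance of 2.08 Å. The forecast of 2.18 Å for N1-C7 turned out 0.10 Å too long, which counts as a hit. The product end of the path supplies the comparison, with an N4-C2 distance of 1.37 Å at the product end of the path and an N1-C7 distance of 1.36 Å.

How far the electrons have reorganised is a separate matter from these distances. Charges are IAO charges and bond orders are Wiberg bond orders in the IAO basis, at B3LYP-D3(BJ)/def2-SVP. The forming bonds carry a bond order of 0.24 for N4-C2 at the transition state and a bond order of 0.35 for N1-C7. On the azide side the structure shows a bond order of 2.11 for N8-N1, and on the alkyne side a bond order of 2.52 for C2-C7. N4-C2 has covered 20% of the way to its product bond order, and N1-C7 has covered 26% of the way to its product bond order. The two forming bonds have made 23% of their change in bond order on average, and the calculation gives a synchronicity of 0.87 at the transition state. The blind forecast that the transition state would be central does not hold: the transition state is early. For steps much like this one the more reliable ωB97M-V/def2-TZVP puts the reaction energy about 3 kcal/mol higher than PBE0-D3(BJ)/def2-TZVP does, which would make it about -58 kcal/mol in free energy for this step. For steps of this kind ωB97M-V/def2-TZVP puts the barrier above the complex of the two partners about 3 kcal/mol higher than PBE0-D3(BJ)/def2-TZVP does.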